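`COc1cccc[n:3]1.COC(=O)[CH2:9][Br:8]`

Note to self: start from what is drawn. N3 is the nitrogen of a six-membered ring, and the ring carbon next to it carries a methoxy group. C9 is a methylene carbon whose two other neighbours are Br8 and the carbonyl carbon of the ester group. The reaction as drawn is `COc1cccc[n:3]1.COC(=O)[CH2:9][Br:8]>>COC(=O)[CH2:9][n+:3]1ccccc1OC.[Br-:8]`. N3-C9 forms and C9-Br8 breaks, which leaves a formal plus charge on N3 and a bromide anion. As drawn, from left to right, this step is a Menshutkin-type alkylation of an azine at nitrogen by an alkyl halide.

One saddle point lies between the two ends, and "the barrier" of this saddle point can be quoted as several numbers, all of them correct. How high is it in bare electronic energy? Where does it stand once zero-point energy comes in, then enthalpy, then free energy? What do the treatment of low modes and the standard state do to it? And what do other levels of theory give on the same geometries?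

Conventions, for when I come back to this: unless something else is named, an energy here is an electronic energy at ωB97M-V/def2-TZVP on geometries from B3LYP-D3(BJ)/ma-def2-SVP (with p functions on hydrogen) in a conductor-like polarizable continuum model of acetonitrile, and a barrier is counted from the separated molecules; the geometries were optimised in that medium too. The calculation starts us off with a barrier of 15.3 kcal/mol in electronic energy above the separated molecules at ωB97M-V/def2-TZVP//B3LYP-D3(BJ)/ma-def2-SVP (with p functions on hydrogen) in a conductor-like polarizable continuum model of acetonitrile.

Next kind of energy: zero-point energy, where the saddle point has a barrier of 16.2 kcal/mol in electronic energy with zero-point energy above the separated molecules at ωB97M-V/def2-TZVP//B3LYP-D3(BJ)/ma-def2-SVP (with p functions on hydrogen) in a conductor-like polarizable continuum model of acetonitrile. The same step can be followed at the geometry's own level: going from electronic energy to electronic energy with zero-point energy at B3LYP-D3(BJ)/ma-def2-SVP (with p functions on hydrogen) in a conductor-like polarizable continuum model of acetonitrile moves the barrier, counted from the separated molecules, by 0.9 kcal/mol, which counts as about the same. For enthalpy, the step comes out with a barrier of 16.4 kcal/mol in enthalpy above the separated molecules at ωB97M-V/def2-TZVP//B3LYP-D3(BJ)/ma-def2-SVP (with p functions on hydrogen) in a conductor-like polarizable continuum model of acetonitrile.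

Free energy is the next stop, and here the computed step has a barrier of 28.3 kcal/mol in free energy (harmonic, 1 atm) above the separated molecules at ωB97M-V/def2-TZVP//B3LYP-D3(BJ)/ma-def2-SVP (with p functions on hydrogen) in a conductor-like polarizable continuum model of acetonitrile. Again at the geometry's own level, going from electronic energy to free energy (harmonic, 1 atm) at B3LYP-D3(BJ)/ma-def2-SVP (with p functions on hydrogen) in a conductor-like polarizable continuum model of acetonitrile raises the barrier, counted from the separated molecules, by 13.0 kcal/mol.

Reminder on the low modes: the treatment after Grimme gives each vibration an entropy between that of a harmonic oscillator and that of a free rotor, the softer the vibration the closer to the rotor, while zero-point energy and enthalpy stay harmonic. With that treatment the step has a barrier of 29.5 kcal/mol in free energy (low modes after Grimme, 1 atm) above the separated molecules at ωB97M-V/def2-TZVP//B3LYP-D3(BJ)/ma-def2-SVP (with p functions on hydrogen) in a conductor-like polarizable continuum model of acetonitrile.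

Then the standard state. Changing it in the harmonic free energy leads to a barrier of 26.5 kcal/mol in free energy (harmonic, 1 M) above the separated molecules at ωB97M-V/def2-TZVP//B3LYP-D3(BJ)/ma-def2-SVP (with p functions on hydrogen) in a conductor-like polarizable continuum model of acetonitrile. Changing it in the Grimme free energy leads to a barrier of 27.6 kcal/mol in free energy (low modes after Grimme, 1 M) above the separated molecules at ωB97M-V/def2-TZVP//B3LYP-D3(BJ)/ma-def2-SVP (with p functions on hydrogen) in a conductor-like polarizable continuum model of acetonitrile. Seen from the geometry's own level, going from electronic energy to free energy (low modes after Grimme, 1 M) at B3LYP-D3(BJ)/ma-def2-SVP (with p functions on hydrogen) in a conductor-like polarizable continuum model of acetonitrile raises the barrier, counted from the separated molecules, by 12.3 kcal/mol.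

Now the level of theory, back in electronic energy, with the structures held fixed. Side by side, on the geometries optimised at B3LYP-D3(BJ)/ma-def2-SVP (with p functions on hydrogen), the saddle point's and those of the minima on both sides, the barrier in electronic energy above the separated molecules in a conductor-like polarizable continuum model of acetonitrile comes to 8.4 kcal/mol at B3LYP-D3(BJ)/ma-def2-SVP (with p functions on hydrogen), 9.4 kcal/mol at B3LYP-D3(BJ)/def2-TZVP, 12.6 kcal/mol at PBE0-D3(BJ)/def2-TZVP and 15.3 kcal/mol at ωB97M-V/def2-TZVP.

Last, where the step leads. The step ends with a reaction energy in electronic energy between the minima at the two ends of the path at ωB97M-V/def2-TZVP//B3LYP-D3(BJ)/ma-def2-SVP (with p functions on hydrogen) in a conductor-like polarizable continuum model of acetonitrile that comes to -17.0 kcal/mol. The path also has a reaction energy in electronic energy between the minima at the two ends of the path at B3LYP-D3(BJ)/ma-def2-SVP (with p functions on hydrogen) in a conductor-like polarizable continuum model of acetonitrile that comes to -21.3 kcal/mol.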